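`c1c(NC(=O)[C@H]2NC[C@@H](n3nnc(c3)-c3cc4c(cc3)[c:4]([n:2][nH]4)[NH:1][C:5](C)=[O:6])C2)ccc(c1)Br`

We begin with the groups around the moving bond: C5 belongs to an acetyl group, carrying a methyl and the carbonyl oxygen O6, while N1 carries H1 and the ring carbon C4. C4 sits in an azole ring fused to a benzene ring, with N2 as its neighbour in that azole ring, and the benzene ring carries a triazole linked to a pyrrolidine that ends in a bromophenyl amide. The whole molecule goes on the board: `c1c(NC(=O)[C@H]2NC[C@@H](n3nnc(c3)-c3cc4c(cc3)[c:4]([n:2][nH]4)[NH:1][C:5](C)=[O:6])C2)ccc(c1)Br` We read the moving part as C5-N1. What happens here is a rotation about the bond from carbon to nitrogen of an N-aryl amide. The atoms we keep circling on the board are H1, C4 and O6. Behind both geometries and energies stands OrbMol v2, which is a neural network potential.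

The forecaster saw only the drawing and the motion, and treated C5-N1 as an amide bond whose nitrogen lone pair donated into the carbonyl. The start looked like the usual anilide arrangement, with C4 on the side of O6, the ring able to stay in the amide plane, O6 accepting a weak contact from a hydrogen of the fused benzene ring, and H1 resting near the lone pair of N2. In the end state the ring was pushed against the acetyl methyl, and the forecaster reasoned that it had to turn out of plane, giving up both its conjugation and that weak contact. That placed the end state above the start, by somewhat more than in a plain anilide. The barrier meant turning the lone pair away from the carbonyl, and the forecaster judged that the aryl group, with its electron-poor azole ring, already competed for that pair and brought the barrier below that of simple alkyl amides. At the saddle, the forecaster pictured C5-N1 losing most of its double-bond character, stretching, and the nitrogen turning pyramidal.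

Now we take up the calculated profile. How high is the climb? Values are gas-phase electronic energy, counted from the first minimum. We write down a 15.7 kcal/mol barrier. A single initial conformer lies behind the barrier. Counted from the start, the final form is 1.6 kcal/mol higher, and beside it we note a barrier of 14.1 kcal/mol for the way back. On the barrier the forecaster named 15.0 kcal/mol, which is 0.7 kcal/mol too low. For the end minus the start the guess stood at 4.0 kcal/mol, 2.4 kcal/mol too high.

Next we walk along the path with the marker, atom by atom. The side of O6 is held by C4 in the starting form and by H1 in the final form. The dihedral angle O6-C5-N1-H1 is about 170° in the starting form, 58° at the top of the barrier and about 10° in the final form. The torsion O6-C5-N1-C4 is about 5° in the starting form, -66° at the top of the barrier and about 175° in the final form. At the top of the barrier C4 and H1 straddle the carbonyl plane and lean toward O6. Then we turn to the bond lengths. C5-N1 passes from 1.37 Å through 1.46 Å at the top of the barrier to 1.38 Å. On the axis at the saddle point the forecaster named 1.43 Å, which is 0.03 Å too short. C5-O6 is 1.21 Å in the starting form, 1.20 Å at the top of the barrier and 1.21 Å in the final form. Our last column on the board belongs to the nitrogen. In the starting form the sum of the three bond angles at N1 is 358°, at the top of the barrier about 335°, in the final form 358°. Only one of the two paths over the top was calculated. N1-C4 turns as well on the way: at the top of the barrier the departure from flat about N1-C4 comes to about 40°; it is about 35° in the starting form and about 75° in the final form. The potential was trained to match ωB97M-V with def2-TZVPD.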